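What bonds change in `Fc1c(F)c(F)c([CH2:8][C:1][Cl:4])c(F)c1F>>Fc1c(F)c(F)c(/[CH:8]=[CH:1]\[Cl:4])c(F)c1F`, what sits at the reacting atoms, and what barrier does the calculation find?

H8-C1 has to be made and H8-C8 has to be broken. As drawn, from left to right, this step is a 1,2-shift of hydrogen in a singlet carbene.

The reactant is a carbene, and its carbene carbon is C1. As drawn, C1 has two neighbours, C8 and Cl4, and carries no hydrogen. C8 is a saturated carbon with four neighbours: C1, a carbon of the ring, H8, and a second hydrogen that bears no label. The ring is a benzene ring. Five of its six carbons bear fluorine, and the sixth bears the side chain. Reactant and product are isomers, and neither structure shows a formal charge.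

The atom that changes its place is H8. It starts on C8 and ends on C1, its neighbouring carbon, and these two carbons stay bonded to each other in both structures. The unnamed hydrogen stays on C8, and Cl4 stays on C1. C1-Cl4 is drawn as a single bond on both sides. No bond of the ring and no carbon-fluorine bond stands among the changes.

In the product, H8-C1 is the new bond and C8-C1 rises to a double bond. C8 now bears the ring, the unnamed hydrogen and C1; C1 bears Cl4, the former H8 and C8; and the ring and Cl4 are drawn cis across that double bond.

In this class one molecule passes through the saddle point; level, geometries and harmonic frequencies: B3LYP-D3(BJ)/def2-SVP; an ideal gas, 298.15 K, 1 atm; barriers count from the reactant at its lowest located minimum. From electronic to Gibbs free energy a barrier adds three changes: zero-point energy, thermal enthalpy, and entropy times minus the temperature. A correction of -0.4 kcal/mol leads from 12.7 kcal/mol in electronic energy to 12.3 kcal/mol in free energy. 117 reactions of the class are counted: their median correction is -1.6 kcal/mol, and four of five run from -2.6 kcal/mol to -0.8 kcal/mol; here it lies over that range. What to try on a further reaction of the class: take off 1.6 kcal/mol, allow a margin of 1.0 kcal/mol; at least four cases in five stayed inside that. For this reaction the median correction gives 11.1 kcal/mol, the computed barrier 12.3 kcal/mol: a gap of 1.2 kcal/mol, outside the margin.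

How often such an estimate holds was counted on some computed cases of the class; for further cases it may hold less often.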